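`C[C:8](=O)[O:5]/[CH:7]=[CH:9]\[CH:2]=[N:4]\c1ccncc1`

Bonds to make and break: N4-C8 and O5-C8, in `C[C:8](=O)[O:5]/[CH:7]=[CH:9]\[CH:2]=[N:4]\c1ccncc1>>C[C:8](=O)[N:4](c1ccncc1)/[CH:2]=[CH:9]\[CH:7]=[O:5]`. The step drawn here, read from left to right, is a 1,5-shift of an acyl group from oxygen to nitrogen.

The reactant is an open chain with an acetate ester at one end and an imine at the other. The acetyl carbon C8 carries a methyl group and a carbonyl oxygen, and its single bond to O5 ties it to C7. C7, C9 and C2 each carry one hydrogen. C7 is double-bonded to C9, C9 is single-bonded to C2, and C2 is double-bonded to N4. N4 also bears a pyridine ring, attached through the ring carbon opposite the ring nitrogen. N4-C8 forms and O5-C8 breaks. C7-O5 rises to a double bond, which makes C7 an aldehyde carbon. C9-C7 drops to a single bond, C2-C9 rises to a double bond, and N4-C2 drops to a single bond. The product is an amide: N4 bears the acetyl group, the pyridine ring and C2, and it has no hydrogen.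

A barrier is counted from the reactant at its lowest located minimum; all barriers rest on electronic energies from B3LYP-D3(BJ)/def2-SVP; the geometries are those optimised in the gas phase, and a solvent model enters by single-point energies on them. For this step the calculation gives a barrier of 13.7 kcal/mol in the gas phase and of 13.6 kcal/mol in a conductor-like polarizable continuum model of toluene; that makes a shift of -0.1 kcal/mol. In the class as counted, 155 steps, the median of the shifts is -0.9 kcal/mol, and -1.5 kcal/mol to -0.2 kcal/mol is the span of eight in ten; this step, itself counted, lies above that span. Turning to a further step of this class, the estimate of the barrier in the conductor-like model of toluene is the value in the gas phase less 0.9 kcal/mol, the margin being 0.7 kcal/mol, the span's greatest distance from the median; no error of a continuum model is in that margin, only the spread of the shift; with 0.7 kcal/mol of margin on 0.9 kcal/mol, eight cases of ten share the sign of the shift, while its size runs from -1.5 kcal/mol to -0.2 kcal/mol. With this step's own numbers the rule reads 13.7 kcal/mol less 0.9 kcal/mol, or 12.8 kcal/mol, beside 13.6 kcal/mol computed in the conductor-like model of toluene, so that 0.8 kcal/mol lies between the two, outside the margin; without the 0.9 kcal/mol of the rule the gap is 0.1 kcal/mol, the smaller of the two: here the 0.9 kcal/mol takes the estimate further off.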